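`C[C@@H]1[O:4][CH2:1][C@@H:5]1[O:7]C`

Start with what sits on the reacting atoms: C5 carries a methoxy group through O7 and one hydrogen, and its neighbour C1 is a ring methylene bonded to the ring oxygen O4. The step as drawn is `C[C@@H]1[O:4][CH2:1][C@@H:5]1[O:7]C>>C[C@@H]1[O:4][C@@H:5]1[CH2:1][O:7]C`. Sorted by what happens to the bonds, this step stands with steps that start from one molecule, from two public data sets, recomputed alike, in which likewise two carbon-oxygen bonds form and two carbon-oxygen bonds break. The class takes in which changing bonds share an atom and leaves out all else in a structure; in size the members go up to 9 non-hydrogen atoms. The starting molecule is a neutral oxetane, a four-membered ring made up of O4, C1, C5 and a fourth carbon. That fourth carbon bears a methyl group and one hydrogen, and it is bonded to both O4 and C5, so it stands next to the reacting atoms on both sides. C5 and the methyl-bearing carbon are drawn as stereocentres. The two oxygens trade carbons. C1-O4 breaks, which opens the oxetane, and O7-C5 breaks, which takes the methoxy oxygen off C5. O7-C1 forms, which puts the methoxy oxygen on the old ring methylene. C5-O4 forms as the new bond of the product, an epoxide: a three-membered ring of O4, C5 and the methyl-bearing carbon, with C5 now bearing a methoxymethyl group as its side chain. Electronic energies in the gas phase, barriers from the minimum at the reactant end of the path; both levels on geometries from B3LYP-D3(BJ)/def2-SVP. At B3LYP/def2-SVP this step's barrier is 81.5 kcal/mol, at B3LYP-D3(BJ)/def2-SVP 81.3 kcal/mol: a move by -0.2 kcal/mol. Eight of ten of the 127 steps of its class computed alike show a move between -0.6 kcal/mol and 0.0 kcal/mol, with a median of -0.3 kcal/mol: this step lies inside that span. In the median the class hardly moves, by -0.3 kcal/mol: what matters is the allowance; what carries over to a next step computed alike is the barrier at B3LYP/def2-SVP plus the class's median, with an allowance of 0.3 kcal/mol, as an estimate of the barrier at B3LYP-D3(BJ)/def2-SVP: eight of ten or more of the counted steps lay inside. Left as it stands, this step's 81.5 kcal/mol at B3LYP/def2-SVP lies 0.2 kcal/mol from its barrier at B3LYP-D3(BJ)/def2-SVP; with the median added the sum reads 81.2 kcal/mol and misses by 0.1 kcal/mol: within the allowance. This step is one of the 127 steps counted.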